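The forecaster thought at once of a four-centre exchange between two closed-shell molecules with nothing to assist it. The reactants are `C=CC` and `[H]/N=C(\N)N(C)C`, the products `CNC` and `[H]/N=C(\N)C(=C)C`. With labels the reaction is written `C=[CH:2]C.[H]/N=[C:4](\N)[N:3](C)C>>C[NH:3]C.[H]/N=[C:4](\N)[C:2](=C)C`. In propene, C2 is the inner alkene carbon and carries a methyl group and H2. In the second reactant, C4 is bonded to three nitrogen atoms, one of which is the dimethylamino nitrogen N3. Between the reactant side and the product side, C2-H2 breaks and N3-C4 breaks. In exchange, C4-C2 forms and N3-H2 forms. The reacting atoms make a ring of four atoms at the transition state.

The forecaster reasoned that a carbon-hydrogen bond on an alkene carbon is strong and gives up its hydrogen reluctantly. It reasoned that C4 should accept a new carbon partner poorly, because three nitrogen neighbours were thought to stabilise it. The forecaster judged that the small ring would force an awkward arrangement on the hydrogen between C2 and N3. From these three points the forecaster concluded that the barrier should be very high. Some relief was expected from the lone pair on N3, which the forecaster thought could take up H2. The forecaster assumed that counting from separated reactants would trim the figure a little.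

For the geometry, the forecaster pictured H2 between C2 and N3 with both of its bonds stretched. It reasoned that nitrogen-hydrogen bonds are shorter than carbon-hydrogen bonds and that the basic nitrogen would pull H2 toward itself. The hydrogen was therefore expected to sit somewhat nearer to N3 than to C2, with both bonds partial. The forecaster thought that the reaction should be mildly uphill, since the stabilisation of the three-nitrogen unit would be given up for a less stabilised product. From the uphill energetics and the advanced hydrogen transfer the forecaster concluded that the transition state would be late.

The energies are electronic energies at B3LYP-D3/TZVP in the gas phase, each side as the set optimised it, each molecule on its own: the energies and the saddle point come from the RGD1 data set, which assigned the saddle point to this reaction with a trained classifier and reports no path followed from it at a DFT level. Ours are the bond orders (Wiberg, IAO basis) and the IAO charges, at B3LYP-D3(BJ)/def2-SVP on the set's geometries.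

The geometry of the four-membered ring comes before the energies. For the bond that takes up the hydrogen, the optimised saddle point has N3-H2 at 1.06 Å at the transition state. On this distance: the forecast of 1.28 Å for N3-H2 was 0.22 Å too long. The bond that gives up the hydrogen is the other side of the same question, and the structure shows C2-H2 at 1.96 Å. The forecast of 1.50 Å for C2-H2 was 0.46 Å too short. The two heavy-atom contacts of the ring complete the geometry, with C4-C2 at 2.44 Å and N3-C4 at 1.54 Å.

The bond orders say how much of each change is present in this one structure. For the two bonds to hydrogen, C2-H2 has made 87% of its change in bond order, and N3-H2 has made 79% of its change in bond order. For the two bonds at C4, C4-C2 has made 22% of its change in bond order, and N3-C4 has made 27% of its change in bond order. Set against each other, N3-H2 is further along than C4-C2 at the transition state, and at the transition state, N3-C4 is less advanced than C2-H2. Over the whole ring, on average the four forming and breaking bonds stand at 54% of their change in bond order at the transition state. As to where the saddle point lies between the two sides, the blind forecast that the transition state would be late does not hold: the saddle point is central.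

The energies come next. The two sides are separated by a 1.3 kcal/mol reaction energy. The back reaction has a reverse barrier above the separate products that comes to 69.2 kcal/mol. In the forward direction the calculation finds a barrier of 70.6 kcal/mol above the separate reactants. For this height, the blind forecast of 80.0 kcal/mol for the barrier was 9.4 kcal/mol too high.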